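Read the groups first. The step is drawn as `C/[C:6](=[N:4]\O)[NH:2][C:9](N)=O>>[H]/[N:2]=[C:6](\C)[N:4](O)[C:9](N)=O`. C6 carries a methyl group and stands between two nitrogens, N2 and N4. In the reactant N4 bears a hydroxyl group and is joined to C6 by a double bond, while N2 is joined to C6 by a single bond and carries a hydrogen. N2 also bears C9, the carbon of a carbonyl group, and C9 carries an amino group as well. In the product N4 holds both the hydroxyl group and C9, and N2 keeps its hydrogen and has a double bond to C6.

What has to change? The carbonyl carbon moves from one nitrogen to the other: the new bond C9-N4 forms and N2-C9 breaks. In the same step N2-C6 rises to a double bond and C6-N4 drops to a single bond. The reacting atoms N2, C6, N4 and C9 form a ring of four atoms at the transition state.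

What would one expect from these structures? The forecaster reasoned that N4 would attack C9 through its lone pair. The forecaster thought that the hydroxyl oxygen beside N4 would weaken that nitrogen as a nucleophile. The amino group on C9 should deactivate the carbonyl, and the forecaster mistakenly thought that conjugation with C6 would make N2 a poor leaving group, though such conjugation in fact helps a nitrogen to leave. The forecaster judged that the ring of four atoms would add to the cost, and that the loss of conjugation between N2 and the carbonyl would do the same. The forecaster concluded that all of these features would push the barrier up.

In what sequence should the two bonds on C9 change? The forecaster reasoned that the attack of N4 would come before the weakening of the old bond, so that C9-N4 would stand ahead of N2-C9 along the path. Both changes should run over one continuous hump, with no intermediate along the way. The transition state should lie near the middle of the path.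

Now the path itself, followed from the reactant end. The level is B3LYP-D3(BJ)/def2-SVP in the gas phase and the energies are given in electronic energy, unless something else is named; a barrier is counted from the minimum at the reactant end of the path. By bond order is meant the Wiberg bond order in the IAO basis.

What do the two bonds on C9 look like at the highest point of the path? 45% into the stretch of the path in which the bonds change, the electronic energy at B3LYP-D3(BJ)/def2-SVP in the gas phase stands at 54.6 kcal/mol above the minimum at the reactant end of the path; C9-N4 is 1.80 Å long (bond order 0.49), N2-C9 is 1.83 Å long (0.49).

And where does this place the transition state? The transition state lies at 45% of the stretch of the path in which the bonds change. The blind forecast that the transition state would be central holds: judged by how far the bond changes have come, the transition state is central.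

How high is that point? The climb to it amounts to a barrier of 54.6 kcal/mol in electronic energy above the minimum at the reactant end of the path at B3LYP-D3(BJ)/def2-SVP in the gas phase. Beside it stands a barrier of 53.5 kcal/mol in electronic energy above the minimum at the reactant end of the path at ωB97M-V/def2-TZVP//B3LYP-D3(BJ)/def2-SVP in the gas phase. On the height, the blind forecast of 36.0 kcal/mol for the barrier in electronic energy above the minimum at the reactant end of the path at B3LYP-D3(BJ)/def2-SVP in the gas phase came out 18.6 kcal/mol too low.

Do the two bonds on C9 move one after the other, or as a pair? C9-N4 reaches half of its change at 45% of the stretch of the path in which the bonds change, and N2-C9 reaches half of its change at 44% of that stretch. N2-C9 and C9-N4 are about equally far along at the transition state. The sequence, then: the blind forecast that C9-N4 would change before N2-C9 along the path does not hold: along the path N2-C9 and C9-N4 change together.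

How many stages does the path have? The forecast that the path would run in one stage holds: the path runs in one stage.

Beyond the transition state, the same two bonds on C9 are the ones to read. 75% into the stretch of the path in which the bonds change, the electronic energy at B3LYP-D3(BJ)/def2-SVP in the gas phase stands at 27.0 kcal/mol above the minimum at the reactant end of the path; C9-N4 is 1.48 Å long (bond order 0.88), N2-C9 is 2.47 Å long (0.02). At 75% of that stretch the path is not yet at its end: the energy there lies 7.2 kcal/mol above the minimum at the product end of the path. The step as a whole comes with a reaction energy in electronic energy between the minima at the two ends of the path at B3LYP-D3(BJ)/def2-SVP in the gas phase that comes to 19.8 kcal/mol.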